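What is the barrier of the step `C[C:5](C)=[CH2:2].N[NH:4][CH:1]=O>>C[C:5](C)([CH:1]=O)[CH2:2][NH:4]N`, where does it stand among the steps of its class, and what does that give for a next step? The steps classed with this one are steps that start from two molecules, taken from a public data set and computed anew; they share one pattern of bonds with it: a carbon-carbon bond forms, a carbon-nitrogen bond forms, a carbon-nitrogen bond breaks and a carbon-carbon double bond becomes a single bond. For the class it counts which bonds change and which of them share an atom, nothing else in the molecules; no member has more than 10 non-hydrogen atoms.

Two methyl groups sit on C5, which is double-bonded to C2, a methylene end bearing two hydrogens; this molecule is isobutene. In the other molecule, formic hydrazide, N4 bears one hydrogen, an amino group and the formyl carbon C1, and C1 bears one hydrogen and a doubly bonded oxygen. Two bonds form: C5-C1 joins the formyl carbon to the alkene carbon with the methyl groups, and C2-N4 joins the methylene end to the nitrogen that carries the formyl group in the reactant. N4-C1 breaks, and C5-C2 drops to a single bond. At the saddle point, C1, C2, N4 and C5 form a ring of four atoms. The product is an aldehyde and a hydrazine in one molecule: C5 is now a quaternary carbon bearing the two methyl groups, the formyl group and the methylene C2, and that methylene bears N4, with its hydrogen and the amino group.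

Electronic energies in the gas phase, barriers from the separated molecules; both levels on geometries from B3LYP-D3(BJ)/def2-SVP. -7.0 kcal/mol: by so much this step's barrier moves from B3LYP/def2-SVP, 59.2 kcal/mol, to B3LYP-D3(BJ)/def2-SVP, 52.2 kcal/mol. Over 217 steps of the class, computed alike, that change has a median of -7.1 kcal/mol; its middle eight tenths run from -9.3 kcal/mol to -5.9 kcal/mol: this step lies inside that span. What carries over to a next step computed alike is the barrier at B3LYP/def2-SVP plus the class's median, with an allowance of 2.2 kcal/mol, as an estimate of the barrier at B3LYP-D3(BJ)/def2-SVP: the sum lay that near in eight of ten or more of the steps counted. If nothing is added, this step's barrier at B3LYP/def2-SVP is 7.0 kcal/mol off the one at B3LYP-D3(BJ)/def2-SVP; with the median added the sum reads 52.1 kcal/mol and misses by 0.1 kcal/mol: within the allowance. This step is one of the 217 steps counted.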